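On the drawing, methyl groups and a methoxymethyl group sit on or next to the reacting atoms: `C[C:4]#[N+:5][CH2-:7].COC[N:3]=[C:6](C)C>>COC[N:3]1[CH2:7][N:5]=[C:4](C)[C:6]1(C)C`. In the first molecule, `[CH2-:7][N+:5]#[C:4]C`, C4 carries a methyl group and is triple-bonded to N5, which bears the formal positive charge. N5 is joined to C7, a methylene end with the formal negative charge. In the second molecule, `COC[N:3]=[C:6](C)C`, N3 carries the methoxymethyl group and is double-bonded to C6, and C6 carries two methyl groups. Two bonds form: C4-C6 and C7-N3. C6-N3 drops to a single bond, and C4-N5 drops to a double bond. The product is a five-membered ring. As drawn, from left to right, this step is a 1,3-dipolar cycloaddition of a nitrile ylide to an imine.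

The saddle point and the minima on both sides were optimised at B3LYP-D3(BJ)/def2-SVP, and the other two levels here are single-point energies on those structures. How high is the barrier to joining these two molecules? And how far does that figure differ from one level to the next? Energies are given in electronic energy at B3LYP-D3(BJ)/def2-SVP in the gas phase and a barrier is counted from the separated molecules, unless something else is named. Start with the change of basis set: with B3LYP-D3(BJ)/def2-SVP as the reference, B3LYP-D3(BJ)/def2-TZVP//B3LYP-D3(BJ)/def2-SVP gives a barrier, counted from the separated molecules, that is 3.2 kcal/mol higher, in electronic energy in the gas phase. Now a different functional with a different basis set: with B3LYP-D3(BJ)/def2-SVP as the reference, M06-2X/6-311+G(d,p)//B3LYP-D3(BJ)/def2-SVP gives a barrier, counted from the separated molecules, that is 2.2 kcal/mol higher, in electronic energy in the gas phase.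

Where does the barrier itself stand at each level? With the saddle point and the minima on both sides kept as optimised at B3LYP-D3(BJ)/def2-SVP, the barrier in electronic energy above the separated molecules in the gas phase comes to 2.0 kcal/mol at B3LYP-D3(BJ)/def2-SVP, 5.2 kcal/mol at B3LYP-D3(BJ)/def2-TZVP and 4.2 kcal/mol at M06-2X/6-311+G(d,p).

Now the product end of the step: how much energy separates the ring from the two starting molecules? The calculation gives a reaction energy of -63.7 kcal/mol between the separate, relaxed molecules of the two sides, in electronic energy at B3LYP-D3(BJ)/def2-SVP in the gas phase. Next stands a reaction energy of -57.0 kcal/mol between the separate, relaxed molecules of the two sides, in electronic energy at B3LYP-D3(BJ)/def2-TZVP//B3LYP-D3(BJ)/def2-SVP in the gas phase. Then comes a reaction energy of -67.9 kcal/mol between the separate, relaxed molecules of the two sides, in electronic energy at M06-2X/6-311+G(d,p)//B3LYP-D3(BJ)/def2-SVP in the gas phase.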